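What sits around the reacting carbon in `CSc1[c:3](nc(nc1N1CCN(CC1)C)N(C)C)[Cl:8]`? C3 carries Cl8, and its two ring neighbours are a ring nitrogen and the carbon bearing the methylthio group. Two other ring carbons carry a dimethylamino group and a methylpiperazine group. Two sulfur anions meet this substrate: `c1cccc(c1)[S-:9]` and `C[S-:9]`. The first member is drawn as `C1CN(CCN1c1c(SC)[c:3](nc(N(C)C)n1)[Cl:8])C.c1cccc(c1)[S-:9]>>n1c(N(C)C)nc(N2CCN(CC2)C)c([c:3]1[S:9]c1ccccc1)SC.[Cl-:8]`. The second is drawn as `C1CN(c2c([c:3]([Cl:8])nc(n2)N(C)C)SC)CCN1C.C[S-:9]>>c1(SC)c(N2CCN(CC2)C)nc(n[c:3]1[S:9]C)N(C)C.[Cl-:8]`. In each, C3-S9 forms and C3-Cl8 breaks. The one change sits on S9: it bears a phenyl ring in the thiophenolate and a methyl group in the methanethiolate. C3 and Cl8 keep the same surroundings in both members. Each step is an attack by an anionic nucleophile on an aromatic carbon that carries a halogen.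

What should a change on S9 do to the barrier? The forecaster reasoned that charge held on the sulfur of methanethiolate would leave that anion high in energy and strongly driven to donate. It reasoned that thiophenolate should be stabilized by charge spread into its phenyl ring, and that it would be a weaker donor. The forecaster argued that part of this difference in anion stability should reach the transition state. It thought that thiophenolate would lie against the pyrimidine ring in the reactants and would lose some of that contact at the saddle point. The forecaster concluded that methanethiolate would have the lower barrier, and it guessed a figure for the gap.

The zero is the complex of the two partners, in gas-phase electronic energy, save where noted. OrbMol v2 (a neural network potential) provided both geometries and energies. The blind forecast that the methanethiolate member would have the lower barrier holds: the barrier for the methanethiolate member, 10.9 kcal/mol, is lower than that for the thiophenolate member, 17.3 kcal/mol. On the size of the difference, the blind guess of 6.0 kcal/mol for the gap by which the methanethiolate member would lie below the other, proved 0.4 kcal/mol too small. The path was followed from one initial conformer.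

What has to be known next is the plain difference between the two barriers. In the calculation, the barrier of the thiophenolate member lies 6.4 kcal/mol above that of the methanethiolate member.

That figure alone says nothing about the geometries, and those have to be looked at. The change was made on S9, so the bond to ask about is the one S9 makes. How far does S9 stand from C3? At the computed geometries, C3-S9 at the transition state of the thiophenolate member, 2.21 Å, is shorter than that bond at the transition state of the methanethiolate member, 2.54 Å. And what of the bond that breaks? Here the optimised saddle points show that C3-Cl8 at the transition state of the thiophenolate member, 1.81 Å, is longer than that bond at the transition state of the methanethiolate member, 1.77 Å. One question remains: what separates the two sides of each step in energy? For the optimised structures on both sides, the reaction energy from start to end of the path, with the products together as one complex for the methanethiolate member, -27.8 kcal/mol, is lower than that for the thiophenolate member, -13.4 kcal/mol. The potential was fitted to ωB97M-V in def2-TZVPD. To agree with DFT on similar steps, the energy of the saddle point was lowered by three tenths of a kcal/mol.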